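At the reactant end of the path stands `C=C(C[CH2:4][CH:2]([NH2:8])[NH2:9])C(C)=O`, with every bond as drawn. C2 carries the hydrogen H2 and the two amino nitrogens N8 and N9, and it is joined through C4 to the chain that ends in the enone. The whole change is `C=C(C[CH2:4][CH:2]([NH2:8])[NH2:9])C(C)=O>>[NH2+:8]=[C-:2][NH2:9].C=C(C[CH3:4])C(C)=O`.

Which bonds must change to get there? Two products appear, `[NH2+:8]=[C-:2][NH2:9]` and `C=C(C[CH3:4])C(C)=O`, so the link between C2 and the chain has to go. C2-C4 breaks. C2-H2 breaks as well. C4-H2 forms, which turns the methylene C4 into a methyl end. The hydrogen therefore moves between two neighbouring carbons, and C2, H2 and C4 make up a ring of three atoms at the transition state. The nitrogens stay on C2 and lie outside that ring.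

Three things are open. Where on the path does the transition state lie? Do the three bonds change in a single sweep or in separate episodes? And how high is the climb?

Two conventions are needed for the walk along the path. For the energies, energies are given in electronic energy at B3LYP-D3(BJ)/def2-SVP in the gas phase, unless something else is named, and a barrier is counted from the minimum at the reactant end of the path. For the bonds, bond orders are Wiberg bond orders in the IAO basis.

The place to look at near the start of the stretch is the triangle of C2, H2 and C4: how long is each of its sides, and what does that arrangement cost? The calculation finds that at 25% of the stretch of the path in which the bonds change the electronic energy at B3LYP-D3(BJ)/def2-SVP in the gas phase is 45.6 kcal/mol above the minimum at the reactant end of the path, with C4-H2 at 2.40 Å (bond order 0.00), C2-H2 at 1.09 Å (0.94), C2-C4 at 2.32 Å (0.65).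

Where does the top come? Counted along the same stretch, the transition state comes at 46% of the stretch of the path in which the bonds change. As for its character, judged by how far the bond changes have come, the transition state is early.

How do the bonds of the triangle stand against each other at that top? For the carbon-carbon bond and the departing hydrogen, C2-C4 is further along than C2-H2 at the transition state. For the bond that receives the hydrogen, at the transition state, C4-H2 is less advanced than C2-C4.

Is there a pause anywhere, a stretch in which one bond has finished and another waits? In the computed profile, along the path the bonds change in one stage.

How high is the top? The saddle point stands for a 64.9 kcal/mol barrier in electronic energy above the minimum at the reactant end of the path at B3LYP-D3(BJ)/def2-SVP in the gas phase. A single-point energy on the same geometries yields a 74.2 kcal/mol barrier in electronic energy above the minimum at the reactant end of the path at ωB97M-V/def2-TZVP//B3LYP-D3(BJ)/def2-SVP in the gas phase.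

What remains is the far side of the top. The thing to look at there is the hydrogen: which carbon holds it, and how distant are the two fragments from one another? Past the saddle point, at 75% of the stretch of the path in which the bonds change the electronic energy at B3LYP-D3(BJ)/def2-SVP in the gas phase is 35.3 kcal/mol above the minimum at the reactant end of the path, with C4-H2 at 1.09 Å (bond order 0.83), C2-H2 at 1.67 Å (0.13), C2-C4 at 2.69 Å (0.08).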